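The forecaster could see the two drawn structures, the list of bonds that change, and the setting of the calculation; no length, bond order, charge or energy was available to it. The reactant `C[CH:2](C)[N+:5](=C(N)N)[O-:7]` carries an isopropyl group on N5 through its central carbon, C2. N5 bears a formal positive charge, is doubly bonded to a carbon that holds two amino groups, and is singly bonded to O7, which bears a formal negative charge. In the product `C[CH:2](C)[O:7][N:5]=C(N)N` the isopropyl group stands on the oxygen, and neither atom carries a formal charge. Between the two drawings C2-N5 breaks and C2-O7 forms, while the nitrogen-oxygen bond is drawn single on both sides. The three reacting atoms therefore make up a ring of three at the transition state.

The forecaster reasoned that C2 would bridge the nitrogen-oxygen bond through two stretched partial bonds. It reasoned that a carbon with two methyl groups could bear positive charge, and that the two amino groups would ease the loss of the alkyl group from the nitrogen. The oxide oxygen was expected to be ready to accept the migrating carbon. The forecaster pictured the transition state as a tight ion pair, and it thought that this polarisation would reduce the cost of the shift. It also argued that the carbon-nitrogen bond would have to be largely severed before the carbon-oxygen bond had much strength, so the barrier was expected to stay high. The forecaster assumed that breaking and making would be close to synchronous, so the two partial bonds should come out alike in length, with the breaking one expected to be somewhat longer than the forming one. The bridging geometry should, in the forecaster's view, make the transition state central.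

Bond orders (Wiberg, IAO basis) and IAO charges are ours, at B3LYP-D3(BJ)/def2-SVP on the geometries of the RGD1 data set. The saddle point and the energies are that set's own: electronic energies at B3LYP-D3/TZVP in the gas phase, each side as the set optimised it. The set assigned the saddle point to this reaction with a trained classifier, and it reports no path followed from it at a DFT level.

The geometry comes before the energies. The calculation gives C2-O7 at 2.01 Å and C2-N5 at 1.93 Å at the transition state. The guess that the breaking bond would be the longer of the two does not hold. The strength of these two contacts is expressed by a bond order of 0.31 for C2-O7 and a bond order of 0.41 for C2-N5. On how far each has come: C2-O7 stands at 30% of its change in bond order, and C2-N5 stands at 56% of its change in bond order. At the transition state, C2-N5 is further along than C2-O7. The calculation also gives a synchronicity of 0.69 at the transition state. By these measures, breaking and making are less synchronous than the forecaster assumed. For the two bonds as a pair, on average the two forming and breaking bonds stand at 43% of their change in bond order at the transition state. The charges on the three ring atoms are 0.17 e on C2, -0.20 e on N5 and -0.58 e on O7.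

Then the energies. The calculation gives a barrier of 61.8 kcal/mol above the reactant. Between the two sides it gives a -10.1 kcal/mol reaction energy. For the back reaction the calculation gives a 71.9 kcal/mol reverse barrier above the product.

The verdicts come item by item. On the forming bond: the blind forecast of 2.05 Å for C2-O7 at the transition state is 0.04 Å longer than the calculated value and counts as a hit. On the breaking bond: the forecast of 2.10 Å for C2-N5 is 0.17 Å longer than the calculated value. On the position of the saddle point: the blind forecast that the transition state would be central holds: the saddle point is central. On the height of the climb: the blind forecast of 40.0 kcal/mol for the barrier lies 21.8 kcal/mol under the calculated value.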